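What barrier does this step have, and what does its transition state look like: `C[CH:7]=[N+:2]=[N-:6].COc1ccc(C[C:1]#[CH:8])cc1>>COc1ccc(C[C:1]2=[CH:8][C@H:7](C)[N:2]=[N:6]2)cc1`?

The forecaster could see the structures, the bonds that change, the level and the medium. It could see no number from the calculation: no energy, no length and no bond order.

The step drawn here, read from left to right, is a 1,3-dipolar cycloaddition of a diazo compound to an alkyne.

Partner A is `C[CH:7]=[N+:2]=[N-:6]`, which bears N2, N6 and C7, and partner B is `[CH:8]#[C:1]Cc1ccc(OC)cc1`, which bears C1 and C8.

In partner A, N2 stands between C7 and N6, with a formal positive charge on N2 and a formal negative charge on N6. C7 bears a methyl group and one hydrogen. In partner B, C8 and C1 share the triple bond. C8 carries a hydrogen, and C1 is joined to a methylene group that links it to a para-methoxyphenyl ring. Two bonds form, C7-C8 and N6-C1. C1, C8, C7, N2 and N6 then make up the five-membered ring of the product. In that ring C7-N2 is a single bond, while C8-C1 and N2-N6 are double bonds, and the formal charges are gone.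

The forecaster reasoned that the methylene group would insulate the ring from the triple bond. It judged that the alkyne should behave like a simple alkyl-substituted one, a rather unactivated partner. The forecaster reasoned that the barrier should reflect such an unactivated triple bond. It expected the partial C7-C8 bond to be the shorter of the two because the largest orbital coefficients should meet there. It expected N6-C1 to stay the longer because C1 carries the substituent and nitrogen should form longer partial bonds. The forecaster reasoned that the step should be strongly exothermic because two new sigma bonds would replace two pi bonds and the formal charges would vanish. It concluded that the transition state should be early, with both lengths above their final values.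

Now the energies. Unless the sentence names something else, read every energy as electronic energy at ωB97M-V/def2-TZVP on geometries from B3LYP-D3(BJ)/def2-SVP in the gas phase and every barrier as measured from the separated molecules.

The path runs in one stage.

How much energy does the whole step release? The calculation gives a -60.9 kcal/mol reaction energy in electronic energy between the separate, relaxed molecules of the two sides at ωB97M-V/def2-TZVP//B3LYP-D3(BJ)/def2-SVP in the gas phase.

What does it cost to reach the saddle point? The climb has three terms: the 15.2 kcal/mol of electronic energy to distort partner A, the 8.2 kcal/mol of electronic energy to distort partner B and the electronic interaction energy of -12.0 kcal/mol between them add up to the barrier of 11.4 kcal/mol in electronic energy above the separated molecules at B3LYP-D3(BJ)/def2-SVP in the gas phase.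

Of the two possible pairings of frontier orbitals, the gap from the HOMO of partner A to the LUMO of partner B at B3LYP-D3(BJ)/def2-SVP, 5.4 eV, is larger than the gap from the HOMO of partner B to the LUMO of partner A at B3LYP-D3(BJ)/def2-SVP, 4.8 eV.

On the same geometries, the barrier comes out as a 14.6 kcal/mol barrier in electronic energy above the separated molecules at ωB97M-V/def2-TZVP//B3LYP-D3(BJ)/def2-SVP in the gas phase.

The blind forecast of 15.0 kcal/mol for the barrier in electronic energy above the separated molecules at ωB97M-V/def2-TZVP//B3LYP-D3(BJ)/def2-SVP in the gas phase turned out 0.4 kcal/mol too high, which counts as a hit.

How long are the new bonds at the saddle point? The optimised structure has a C7-C8 distance of 2.25 Å at the transition state.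

The forecast of 2.20 Å for C7-C8 turned out 0.05 Å too short, which counts as a hit.

In the finished ring this bond stands at a C7-C8 distance of 1.49 Å at the product end of the path.

The second new bond, on the nitrogen end, shows an N6-C1 distance of 2.39 Å at the transition state.

The forecast of 2.50 Å for N6-C1 turned out 0.11 Å too long, which counts as a hit.

Its partner value in the ring is an N6-C1 distance of 1.44 Å at the product end of the path.

How far has the bonding changed on the way to the saddle point? Bond orders are Wiberg bond orders in the IAO basis and charges are IAO charges, at B3LYP-D3(BJ)/def2-SVP.

C7 carries a charge of -0.24 e on C7 at the reactant end of the path and then a charge of -0.12 e on C7 at the transition state.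

The two new bonds stand at a bond order of 0.30 for C7-C8 and a bond order of 0.22 for N6-C1.

Within the old frameworks the saddle point has a bond order of 1.31 for C7-N2, a bond order of 2.58 for C8-C1 and a bond order of 2.28 for N2-N6.

Measured against the whole path, C7-C8 stands at 29% of its change in bond order, and N6-C1 stands at 20% of its change in bond order.

On average the two forming bonds stand at 25% of their change in bond order.

The blind forecast that the transition state would be early holds: the saddle point is early.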